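Let us begin with what is on the board. In `C[N-:9][N+:7]#[C:2]C(F)(F)F` we have a chain of three reacting atoms: N9, N7 and C2. N9 carries a formal negative charge and a methyl group. N7 stands in the middle with a formal positive charge, triple-bonded to C2, and C2 carries a trifluoromethyl group. Across from it we draw `CS[C:6]#[C:1]C`, an alkyne with two different ends: C6 bears the methylthio group and C1 bears a methyl group.

The two ends of the chain can meet the two alkyne carbons in two ways, so we have a fork. Suppose C2 meets C1. Then C2-C1 forms and N9-C6 forms, and the methylthio group sits on the ring carbon joined to N9. This is the methylthio-bearing carbon at nitrogen path, `C[N-:9][N+:7]#[C:2]C(F)(F)F.CS[C:6]#[C:1]C>>CS[c:6]1[n:9](C)[n:7][c:2](C(F)(F)F)[c:1]1C`, and its product is `CS[c:6]1[c:1](C)[c:2](C(F)(F)F)[n:7][n:9]1C`. Now swap the alkyne ends. C2-C6 forms and N9-C1 forms, and the methylthio group sits on the ring carbon joined to C2. This is the methylthio-bearing carbon at carbon path, `C[N-:9][N+:7]#[C:2]C(F)(F)F.CS[C:6]#[C:1]C>>CS[c:6]1[c:2](C(F)(F)F)[n:7][n:9](C)[c:1]1C`, with `CS[c:6]1[c:2](C(F)(F)F)[n:7][n:9](C)[c:1]1C` as its product. Both products hold the same five ring atoms: N9, N7, C2, C1 and C6. What differs is their sequence around the ring.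

What would one expect from the structures alone? The forecaster reasoned that the trifluoromethyl group would make C2 the electrophilic end of the chain and leave N9 as the nucleophilic end. It reasoned that the sulfur lone pair would push electron density onto C1. The forecaster thought that C6 could best carry positive charge because sulfur would stabilise it directly. The natural match would be C1 attacking C2, with N9 closing onto C6. The reversed pairing would be a mismatch of charge and of orbital coefficients. The forecaster expected that the methylthio-bearing carbon at nitrogen path would have the lower barrier.

Barriers are counted from the separated molecules; unless something else is named they are given in electronic energy, in the gas phase, at ωB97M-V/def2-TZVP//B3LYP-D3(BJ)/def2-SVP. The blind forecast that the methylthio-bearing carbon at nitrogen path would have the lower barrier does not hold: the barrier in electronic energy above the separated molecules at ωB97M-V/def2-TZVP//B3LYP-D3(BJ)/def2-SVP in the gas phase on the methylthio-bearing carbon at nitrogen path, 9.8 kcal/mol, and that on the methylthio-bearing carbon at carbon path, 8.9 kcal/mol, are about the same.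

With the heights in hand, we go to the saddle points themselves and ask how far the new bonds have come. By bond order is meant the Wiberg bond order in the IAO basis, at B3LYP-D3(BJ)/def2-SVP. We take the pairing of C2 with C1 and look at its saddle point, which shows C2-C1 at 2.32 Å and N9-C6 at 2.54 Å at the transition state of the methylthio-bearing carbon at nitrogen path. In that same structure, the two forming bonds have made 15% of their change in bond order on average. At the transition state of the methylthio-bearing carbon at nitrogen path, C2-C1 and N9-C6 are about equally far along.

Now we go to the other pairing. The meeting of C2 with C6 has a saddle point showing C2-C6 at 2.37 Å and N9-C1 at 2.42 Å at the transition state of the methylthio-bearing carbon at carbon path. Here too, the two forming bonds have made 15% of their change in bond order on average. At the transition state of the methylthio-bearing carbon at carbon path, C2-C6 and N9-C1 are about equally far along.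

Let us put the two saddle points side by side, beginning with the energy gap between them. The barrier in electronic energy above the separated molecules at ωB97M-V/def2-TZVP//B3LYP-D3(BJ)/def2-SVP in the gas phase of the methylthio-bearing carbon at carbon path and that of the methylthio-bearing carbon at nitrogen path lie 0.9 kcal/mol apart, which counts as about the same. The methylthio-bearing carbon at carbon path and the methylthio-bearing carbon at nitrogen path lie too close to name a winner.

Where do these structures stand on the way from the reactants to the products? The transition state is early in both paths. And how evenly do the two new bonds share the work at each saddle point? The synchronicity at the transition state of the methylthio-bearing carbon at nitrogen path, 0.87, is smaller than that at the transition state of the methylthio-bearing carbon at carbon path, 0.94.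

Next we look past the saddle points to the two ring products. The reaction energy in electronic energy between the separate, relaxed molecules of the two sides at ωB97M-V/def2-TZVP//B3LYP-D3(BJ)/def2-SVP in the gas phase on the methylthio-bearing carbon at nitrogen path, -116.7 kcal/mol, and that on the methylthio-bearing carbon at carbon path, -117.2 kcal/mol, are about the same.

Last, we write up the barriers once more, from the method behind the geometries. The barrier in electronic energy above the separated molecules at B3LYP-D3(BJ)/def2-SVP in the gas phase on the methylthio-bearing carbon at nitrogen path, 3.7 kcal/mol, and that on the methylthio-bearing carbon at carbon path, 4.6 kcal/mol, are about the same.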